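A: Take `C1CCC(/[CH:9]=[CH:1]\[CH2:2][N:4]=[N+:6]=[N-:8])C1>>C1CCC([C@@H:9]([N:8]=[N+:6]=[N-:4])[CH:1]=[CH2:2])C1`. On the left, C9 carries the cyclopentyl ring and is double-bonded to C1. C2 is a methylene end, and it bears the azide group through N4, with N8 as the terminal nitrogen.

B: And on the right?

A: C9 holds the cyclopentyl ring, one hydrogen and the azide group, now attached through N8. C1 and C2 make up a vinyl group. So N8-C9 forms and N4-C2 breaks, C2-C1 rises to a double bond and C1-C9 drops to a single bond. The three nitrogens stay in one chain, and the end that carries the negative charge in the drawing of the reactant is the end that reaches C9.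

A: As drawn, from left to right, this step is a [3,3]-sigmatropic shift of an allylic azide (Winstein rearrangement).

B: Where do the structures come from? And what is open here? How high is the barrier at each level, what is the reaction energy at each, and by how much does each barrier stand apart from the one at the geometry's own level?

A: The saddle point and the minima on both sides were optimised at B3LYP-D3(BJ)/def2-SVP in the gas phase, and every other level is a single point on those geometries. The setting, unless another is named: electronic energy, B3LYP-D3(BJ)/def2-SVP, the gas phase, with a barrier measured from the reactant at its lowest located minimum. The geometry's own level comes first: the calculation gives a barrier of 24.7 kcal/mol at B3LYP-D3(BJ)/def2-SVP in the gas phase, in electronic energy, above the reactant at its lowest located minimum.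

B: And M06-2X/6-31G(d)?

A: That single point yields a barrier of 26.4 kcal/mol at M06-2X/6-31G(d)//B3LYP-D3(BJ)/def2-SVP in the gas phase, in electronic energy, above the reactant at its lowest located minimum.

B: Keep the name of the method and take M06-2X/def2-TZVP.

A: Its single point comes to a barrier of 27.1 kcal/mol at M06-2X/def2-TZVP//B3LYP-D3(BJ)/def2-SVP in the gas phase, in electronic energy, above the reactant at its lowest located minimum.

B: The remaining level is PBE0-D3(BJ)/def2-SVP.

A: There the calculation has a barrier of 27.9 kcal/mol at PBE0-D3(BJ)/def2-SVP//B3LYP-D3(BJ)/def2-SVP in the gas phase, in electronic energy, above the reactant at its lowest located minimum.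

B: Now the reaction energies, in the same order of levels.

A: On the optimised structures the calculation has a 0.8 kcal/mol reaction energy at B3LYP-D3(BJ)/def2-SVP in the gas phase, in electronic energy, between the reactant and the product, each at its lowest located minimum. Next comes a 0.0 kcal/mol reaction energy at M06-2X/6-31G(d)//B3LYP-D3(BJ)/def2-SVP in the gas phase, in electronic energy, between the reactant and the product, each at its lowest located minimum, then a 0.0 kcal/mol reaction energy at M06-2X/def2-TZVP//B3LYP-D3(BJ)/def2-SVP in the gas phase, in electronic energy, between the reactant and the product, each at its lowest located minimum. The list closes with a 0.9 kcal/mol reaction energy at PBE0-D3(BJ)/def2-SVP//B3LYP-D3(BJ)/def2-SVP in the gas phase, in electronic energy, between the reactant and the product, each at its lowest located minimum.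

B: Back to the barriers. What is the shift from the geometry's own level to the first single point?

A: From B3LYP-D3(BJ)/def2-SVP to M06-2X/6-31G(d)//B3LYP-D3(BJ)/def2-SVP the barrier, counted from the reactant at its lowest located minimum, rises by 1.7 kcal/mol; both barriers are in electronic energy in the gas phase.

B: And to the second?

A: From B3LYP-D3(BJ)/def2-SVP to M06-2X/def2-TZVP//B3LYP-D3(BJ)/def2-SVP the barrier, counted from the reactant at its lowest located minimum, rises by 2.4 kcal/mol; both barriers are in electronic energy in the gas phase.

B: And to the third?

A: From B3LYP-D3(BJ)/def2-SVP to PBE0-D3(BJ)/def2-SVP//B3LYP-D3(BJ)/def2-SVP the barrier, counted from the reactant at its lowest located minimum, rises by 3.2 kcal/mol; both barriers are in electronic energy in the gas phase.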